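Let us put both reactants on the board as they stand, every bond still the way it is drawn. On the left we have the nitroalkene `CC(C)/[CH:2]=[CH:5]/[N+](=O)[O-]`, with an isopropyl group on C2 and the nitro group on C5. On the right we have the peracid `C[C:9](=[O:6])[O:10][OH:3]`, where O3 carries H3 and is joined to O10, and where C9 bears the carbonyl oxygen O6. On the product side we write the epoxide `CC(C)[C@H:2]1[C@H:5]([N+](=O)[O-])[O:3]1` and acetic acid `C[C:9]([OH:6])=[O:10]`.

Now we list what has to happen. O3 ends up in a three-membered ring with the two carbons, so C2-O3 forms and C5-O3 forms. O3 leaves the peracid, so O3-O10 breaks. H3 moves across within the peracid: O3-H3 breaks and H3-O6 forms. In the drawing, C2-C5 drops to a single bond, and the two carbon-oxygen bonds at C9 trade their roles.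

That leaves us with questions. Which of the two ends of the alkene does O3 reach, and in what order? Where does the transfer of H3 fall relative to the heavy atoms? Where on the path does the transition state lie, and how high is it?

Two conventions go up in the corner of the board. For the bonds, bond orders are Wiberg bond orders in the IAO basis. For the energies, energies are given in electronic energy at B3LYP-D3(BJ)/def2-SVP in the gas phase, unless something else is named, and a barrier is counted from the complex of the two partners.

We start at the reactant end and look at how O3 stands between the two carbons, and at where H3 sits between its two oxygens: at 1% of the stretch of the path in which the bonds change the electronic energy at B3LYP-D3(BJ)/def2-SVP in the gas phase is 12.5 kcal/mol above the complex of the two partners, with C2-O3 at 2.36 Å (bond order 0.05), C5-O3 at 2.61 Å (0.03), H3-O6 at 1.74 Å (0.10), O3-H3 at 1.00 Å (0.75), O3-O10 at 1.43 Å (0.95).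

From here we walk toward the saddle point, so we need its place on the path. In the calculation, the transition state lies at 45% of the stretch of the path in which the bonds change, and judged by how far the bond changes have come, the transition state is early. The climb to it comes out as a barrier in electronic energy above the complex of the two partners at B3LYP-D3(BJ)/def2-SVP in the gas phase that comes to 27.4 kcal/mol. On the same geometries, the second level returns a barrier in electronic energy above the complex of the two partners at ωB97M-V/def2-TZVP//B3LYP-D3(BJ)/def2-SVP in the gas phase that comes to 35.6 kcal/mol.

Next comes the sequence. We take the two bonds at O3 that involve the isopropyl-bearing carbon and the leaving oxygen: along the path C2-O3 and O3-O10 change together. What about the carbon that bears the nitro group? There, along the path C2-O3 changes before C5-O3. And the proton? For H3 we find that along the path O3-H3 lags behind O3-O10, and along the path H3-O6 lags behind C2-O3. Is there any resting place between these events? The computed profile says that the path runs in one stage.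

What remains is the product end. We look at the ring, at the distance between O3 and O10, and at which oxygen now holds H3: at 100% of the stretch of the path in which the bonds change the electronic energy at B3LYP-D3(BJ)/def2-SVP in the gas phase is 30.0 kcal/mol below the complex of the two partners, with C2-O3 at 1.41 Å (bond order 0.92), C5-O3 at 1.56 Å (0.88), H3-O6 at 0.98 Å (0.75), O3-H3 at 1.73 Å (0.10), O3-O10 at 2.35 Å (0.02).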